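The azide `Fc1ccc([N:4]=[N+:1]=[N-:6])cc1` carries a para-fluorophenyl ring on N4, N1 stands in the middle of the three nitrogens, and N6 is the bare terminal atom. In the alkene `C/[CH:7]=[CH:3]/OC(F)(F)F`, C3 bears the trifluoromethoxy group through its oxygen, C7 bears the methyl group, and each of the two carbons keeps one hydrogen. Which nitrogen end goes to which alkene carbon? Two products can be drawn, and each holds a five-membered ring built from C3, C7 and the three nitrogens. On the trifluoromethoxy-bearing carbon at terminal nitrogen path, `Fc1ccc([N:4]=[N+:1]=[N-:6])cc1.C/[CH:7]=[CH:3]/OC(F)(F)F>>C[C@@H:7]1[N:4](c2ccc(F)cc2)[N:1]=[N:6][C@H:3]1OC(F)(F)F`, N4-C7 and N6-C3 form. On the trifluoromethoxy-bearing carbon at substituted nitrogen path, `Fc1ccc([N:4]=[N+:1]=[N-:6])cc1.C/[CH:7]=[CH:3]/OC(F)(F)F>>C[C@H:7]1[N:6]=[N:1][N:4](c2ccc(F)cc2)[C@@H:3]1OC(F)(F)F`, N4-C3 and N6-C7 form. In both products C3-C7 drops to a single bond, and so does N1-N4. The aryl-bearing N4 ends up bonded to the methyl-bearing C7 in the first of these drawings and to the oxygen-bearing C3 in the second.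

The forecaster reasoned that the oxygen lone pair would push electron density onto C7 and leave C3 partially positive. It reasoned that N4 would be the electron-rich end of the azide and that N6 would be the electrophilic end. The forecaster expected that matching these polarities would pair C7 with N6 and C3 with N4. The forecaster judged that the other pairing would force C3 onto N6 in an electrophile-on-electrophile contact. The forecaster expected that the path with the trifluoromethoxy-bearing carbon at the substituted nitrogen would have the lower barrier. The forecaster reasoned that the trifluoromethyl group would damp the donation from the oxygen and that this would limit the gap between the two barriers.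

Here the level is ωB97M-V/def2-TZVP//B3LYP-D3(BJ)/def2-SVP in the gas phase, energies are told in electronic energy and a barrier is measured from the separated molecules, save where something else is named. For the ordering of the two barriers, the blind forecast that the trifluoromethoxy-bearing carbon at substituted nitrogen path would have the lower barrier holds: the barrier in electronic energy above the separated molecules at ωB97M-V/def2-TZVP//B3LYP-D3(BJ)/def2-SVP in the gas phase on the trifluoromethoxy-bearing carbon at substituted nitrogen path, 22.1 kcal/mol, is lower than that on the trifluoromethoxy-bearing carbon at terminal nitrogen path, 23.4 kcal/mol. The blind forecast of 3.0 kcal/mol for the gap by which the trifluoromethoxy-bearing carbon at substituted nitrogen path would lie below the other, both barriers taken in electronic energy above the separated molecules at ωB97M-V/def2-TZVP//B3LYP-D3(BJ)/def2-SVP in the gas phase, came out 1.7 kcal/mol too large, which counts as a hit. The trifluoromethoxy-bearing carbon at substituted nitrogen path is favoured over the trifluoromethoxy-bearing carbon at terminal nitrogen path, of the paths computed. Stated as a difference between the two saddle points, the barrier in electronic energy above the separated molecules at ωB97M-V/def2-TZVP//B3LYP-D3(BJ)/def2-SVP in the gas phase of the trifluoromethoxy-bearing carbon at terminal nitrogen path lies 1.3 kcal/mol above that of the trifluoromethoxy-bearing carbon at substituted nitrogen path.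

The next question concerns the bonds at those saddle points. Charges are IAO charges and bond orders are Wiberg bond orders in the IAO basis, at B3LYP-D3(BJ)/def2-SVP. The transition state is early in both paths. At the transition state of the trifluoromethoxy-bearing carbon at substituted nitrogen path, the reacting atoms form a ring of five atoms. How far have the new bonds come at each saddle point? N4-C3 has made 30% of its change in bond order at the transition state of the trifluoromethoxy-bearing carbon at substituted nitrogen path, and N6-C7 has made 39% of its change in bond order. Turning to the other regiochemistry, N4-C7 has made 34% of its change in bond order at the transition state of the trifluoromethoxy-bearing carbon at terminal nitrogen path, and N6-C3 has made 38% of its change in bond order.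

What of the charges on the atoms that are joining? On the azide ends, the two paths are about the same in the charge on N4 and the charge on N6, all at the transition state. The alkene carbons remain to be compared. The trifluoromethoxy-bearing carbon at substituted nitrogen path shows 0.08 e on C3 at the transition state of the trifluoromethoxy-bearing carbon at substituted nitrogen path and -0.16 e on C7. The trifluoromethoxy-bearing carbon at terminal nitrogen path shows 0.03 e on C3 at the transition state of the trifluoromethoxy-bearing carbon at terminal nitrogen path and -0.11 e on C7.

Past the saddle points lie the two ring products, and the reaction energy in electronic energy between the separate, relaxed molecules of the two sides at ωB97M-V/def2-TZVP//B3LYP-D3(BJ)/def2-SVP in the gas phase on the trifluoromethoxy-bearing carbon at substituted nitrogen path, -34.9 kcal/mol, is lower than that on the trifluoromethoxy-bearing carbon at terminal nitrogen path, -30.9 kcal/mol. At the level of the geometries themselves, the barrier in electronic energy above the separated molecules at B3LYP-D3(BJ)/def2-SVP in the gas phase on the trifluoromethoxy-bearing carbon at substituted nitrogen path, 15.2 kcal/mol, is lower than that on the trifluoromethoxy-bearing carbon at terminal nitrogen path, 16.6 kcal/mol.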